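`c1cc2O[C@@H](C[N:1]3[CH2:4][CH2:6][N:7]([CH2:3]C=C)[CH2:2][CH2:5]3)Cc2cc1C(C)(C)C`

This compound has a piperazine ring and a dihydrobenzofuran, which is a benzene ring fused to an oxygen-containing ring, and a single methylene link joins the carbon beside that oxygen to N1 of the piperazine. Here is the drawing: `c1cc2O[C@@H](C[N:1]3[CH2:4][CH2:6][N:7]([CH2:3]C=C)[CH2:2][CH2:5]3)Cc2cc1C(C)(C)C`. What happens here is a piperazine ring passing out of its chair. The part to watch is the ring path C6-C4-N1-C5-C2-N7, which closes by the bond from N7 back to C6. The ring carbons carry only hydrogens, N1 holds the methylene link, and N7 holds an allyl arm through C3, while the far benzene ring bears a tert-butyl group. The energies and structures stem from a neural network potential named OrbMol v2. The drawing leaves a few questions for us. Where does the allyl arm stand at the start? What form does the ring reach at the end? C3 on N7 is equatorial in the starting chair. A chair stands at the start and a boat-like form at the end. And what happens at each nitrogen along the way? The angle sum at N7 is about 335° in the chair, 347° at the saddle and about 345° in the boat-like form. At the transition state the angle sum at N1 comes to 334°; it is about 345° in the chair and about 340° in the boat-like form. The potential aims to copy ωB97M-V with def2-TZVPD. Now, what does the trip cost? The zero is the starting minimum, with gas-phase electronic energy. The ring makes a climb of 9.4 kcal/mol to the saddle point. The path was followed from a single starting conformer. The step ends 6.5 kcal/mol above its start. That leaves 2.9 kcal/mol for the reverse step. Other ways out of this chair, and the other chair, were not computed.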